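`O=[C:1]1[CH2:4][C:7](C(F)(F)F)=[C:6](c2ccccc2)[CH2:2][O:5]1>>O=[C:1]=[O:5].FC(F)(F)[C:7](=[CH2:4])[C:6](c1ccccc1)=[CH2:2]`

`O=[C:1]1[CH2:4][C:7](c2ncco2)=[C:6](c2ccccc2)[CH2:2][O:5]1>>O=[C:1]=[O:5].c1ccc([C:6]([C:7](c2ncco2)=[CH2:4])=[CH2:2])cc1`

Each of the two reactions drawn here, read from left to right, is a retro-hetero-Diels-Alder loss of carbon dioxide from a 3,6-dihydro-2-pyranone to a diene.

The single change between the two structures is the group on C7: the trifluoromethyl member carries a trifluoromethyl group there, and the oxazol-2-yl member carries an oxazole ring, joined through the ring carbon that lies between its nitrogen and its oxygen. Each reactant is a six-membered cyclic ester with one double bond in the ring. Read round that ring, the atoms are the carbonyl carbon C1, the methylene carbon C4, the alkene carbons C7 and C6, the methylene carbon C2 and the ring oxygen O5, which is bonded to C1. A phenyl group stands on C6 in both members. In each reaction C4-C1 breaks and C2-O5 breaks; no new link between atoms forms. C7-C6 drops to a single bond. C4-C7 rises to a double bond, C6-C2 rises to a double bond, and O5-C1 rises to a double bond. C7 is bonded directly to C4, which is an end of a breaking bond, and C7 itself is an end of neither breaking bond. The atoms C1 and O5 depart with the carbonyl oxygen as carbon dioxide. The chain C4, C7, C6, C2 is the second product, a diene with methylene ends at C4 and C2, the phenyl group on C6 and the varied group on C7.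

The zero of both barriers is the reactant at its lowest located minimum; at 1.0 kcal/mol or less a gap counts as too close to call; the level and the medium stay the same throughout: B3LYP-D3(BJ)/def2-SVP, in the gas phase; both kinds of energy are computed on one set of geometries, optimised at B3LYP-D3(BJ)/def2-SVP, with the harmonic frequencies from there; 298.15 K and 1 atm, ideal gas, are the conditions of the free energies.

The trifluoromethyl member's barrier stands at 44.1 kcal/mol and the oxazol-2-yl member's at 42.1 kcal/mol in electronic energy; the gap is 2.0 kcal/mol, and the lower barrier is the oxazol-2-yl member's.

In free energy, the trifluoromethyl member has a barrier of 41.5 kcal/mol and the oxazol-2-yl member one of 38.9 kcal/mol, a gap of 2.6 kcal/mol with the oxazol-2-yl member as the lower.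

With the change of the kind of energy the trifluoromethyl member's barrier moves by -2.6 kcal/mol and the oxazol-2-yl member's by -3.2 kcal/mol; the gap, the oxazol-2-yl member's barrier less the trifluoromethyl member's, goes from -2.0 kcal/mol to -2.6 kcal/mol: a move of 0.6 kcal/mol.

Among 387 counted pairs that 306 reactions of the class form, 2.1 kcal/mol is the median size of a barrier's move and 0.5 kcal/mol that of a gap's; eight of ten gaps move by 1.1 kcal/mol or less; where the gap is called in electronic energy, in 267 pairs, the order holds in free energy in 242, turns in 1 and is too close to call in 24; this pair is one of those counted.

As for a further pair of this class, take the gap in electronic energy as the estimate of the gap in free energy, usually to within 1.1 kcal/mol; a barrier by itself moves by 2.1 kcal/mol in the median, at least twice as far as a gap (0.5 kcal/mol); how true the harmonic treatment is lies outside these numbers.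

Here the gap moves by 0.6 kcal/mol, which is within the allowance of 1.1 kcal/mol; the pair's order holds: the oxazol-2-yl member has the lower barrier in electronic energy and in free energy.

How often such an estimate holds was counted on some computed cases of the class; for further cases it may hold less often.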